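`O=[C:5]1[O:2][CH2:4][CH:1]=[CH:9][C@H:6]1C(F)F>>O=[C:5]=[O:2].FC(F)/[CH:6]=[CH:9]\[CH:1]=[CH2:4]`

`O=[C:5]1[O:2][CH2:4][CH:1]=[CH:9][C@@H:6]1C1CCCC1>>O=[C:5]=[O:2].C1CCC(/[CH:6]=[CH:9]\[CH:1]=[CH2:4])C1`

One class holds both reactions shown: taken from left to right as drawn, either one is a retro-hetero-Diels-Alder loss of carbon dioxide from a 3,6-dihydro-2-pyranone to a diene.

The single change between the two structures is the group on C6: the difluoromethyl member carries a difluoromethyl group there, the cyclopentyl member a cyclopentyl group. The difluoromethyl group is attached through a carbon bearing two fluorine atoms and one hydrogen, the cyclopentyl group through a carbon of a five-membered ring. The left-hand side of each reaction is one molecule, a six-membered ring holding one ring oxygen, a ring carbonyl group and one ring double bond. Its ring atoms, in order, are C5, O2, C4, C1, C9 and C6, with the carbonyl group at C5 and the double bond between C1 and C9. The right-hand side of each reaction is two molecules: carbon dioxide, which holds C5 and O2, and an open-chain diene built on C6, C9, C1 and C4. In both reactions C6-C5 breaks and C4-O2 breaks, and the ring is gone. C6-C9 rises to a double bond, C1-C4 rises to a double bond, O2-C5 rises to a double bond, and C9-C1 drops to a single bond. The changed group stands directly on C6, an atom whose bonds change, on both sides: on the left-hand side C6 is the ring carbon bonded to C5 and C9, and on the right-hand side it is an end carbon of the diene.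

For both members the reaction energy is taken between the separate, relaxed molecules of the two sides, right-hand side less left-hand side; reactants and products keep the structures optimised at B3LYP-D3(BJ)/def2-SVP, at whichever level their energy is computed; the reaction energies compared are electronic ones, for the gas phase; reaction energies are ranked with their signs, the more negative being the lower, and not ranked at 1.0 kcal/mol or less apart. At M06-2X/def2-TZVP, 2.4 kcal/mol is computed as the reaction energy of the difluoromethyl member, 0.6 kcal/mol as that of the cyclopentyl member: the cyclopentyl member is lower in reaction energy by 1.8 kcal/mol. The difluoromethyl member has a reaction energy of 2.2 kcal/mol at ωB97M-V/def2-TZVP, the cyclopentyl member one of 0.8 kcal/mol; the cyclopentyl member's reaction energy is the lower of the two, by 1.4 kcal/mol. The difference, the cyclopentyl member's reaction energy less the difluoromethyl member's, is what a formal exchange would cost or give: the cyclopentyl member's reaction forwards together with the difluoromethyl member's backwards. From M06-2X/def2-TZVP to ωB97M-V/def2-TZVP, -0.2 kcal/mol is the shift of the difluoromethyl member's reaction energy and +0.2 kcal/mol that of the cyclopentyl member's; the difference reads -1.8 kcal/mol at M06-2X/def2-TZVP and -1.4 kcal/mol at ωB97M-V/def2-TZVP and so changes by 0.4 kcal/mol. From 307 reactions of this class 388 pairs were formed and counted: by size, reaction energies shift by 0.3 kcal/mol in the median and differences change by 0.3 kcal/mol; eight in ten differences change by no more than 0.6 kcal/mol; ranking is possible at M06-2X/def2-TZVP for 273 pairs: at ωB97M-V/def2-TZVP the ranking comes out the same in 256, opposite in none, too close to call in 17; this pair is one of the pairs counted for the class. In the case of one more pair from this class, the difference at ωB97M-V/def2-TZVP can be put equal to the one at M06-2X/def2-TZVP, a rule that is off by 0.6 kcal/mol or less eight times out of ten; of the 273 ranked pairs the ranking survives in 256; single reaction energies are shifted no more than differences in this class: 0.3 kcal/mol against 0.3 kcal/mol in the median; agreement between the two settings is counted; the accuracy of either level is a separate matter. This pair's own difference changes by 0.4 kcal/mol between the two settings, within the rule's 0.6 kcal/mol; and the cyclopentyl member keeps the lower reaction energy from M06-2X/def2-TZVP to ωB97M-V/def2-TZVP.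

How often such an estimate holds was counted on some computed cases of the class; for further cases it may hold less often.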